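Take the reaction as drawn, and you can read off at once what sits on or next to the reacting atoms: `o1[cH:9][cH:1][cH:6][cH:3]1.O=C1C=C(F)C(=O)[CH:4]=[CH:2]1>>O=C1C=C(F)C(=O)[C@@H:4]2[C@H:3]3O[C@H:9]([CH:1]=[CH:6]3)[C@H:2]12`. As drawn, from left to right, this step is a Diels-Alder reaction. What is each molecule? `[cH:6]1[cH:1][cH:9]o[cH:3]1` is furan, a five-membered ring of four carbons and one oxygen. C9 and C3 are the two carbons bonded to that oxygen, each with one hydrogen. C1 and C6 lie between them, C1 joined to C9 and C6 joined to C3. The partner, `O=C1[CH:2]=[CH:4]C(=O)C(F)=C1`, is a benzoquinone with one fluorine: a six-membered ring with two carbonyl groups opposite each other. Where is the fluorine? You find it on a ring carbon next to one carbonyl group, in the double bond that stays unchanged. The reacting double bond is the other one, C2-C4. Each of its carbons bears one hydrogen and stands next to a carbonyl carbon. The carbonyl carbon beside C4 is also bonded to the fluorine-bearing carbon. Which bonds change? Two new bonds form, C9-C2 and C3-C4. C2-C4 drops to a single bond. In the furan ring, C9-C1 and C6-C3 drop to single bonds, and C1-C6 rises to a double bond. At the saddle point the reacting atoms form a ring of six atoms, and the shape of this transition state is endo. The product is a bridged ring system: it has a new six-membered ring with the oxygen spanning C9 and C3, and C2 and C4 are now saturated carbons that each bear one hydrogen. Electronic energies in the gas phase, barriers from the separated molecules; both levels on geometries from B3LYP-D3(BJ)/def2-SVP. This step's barrier is 14.1 kcal/mol at M06-2X/def2-TZVP and 13.5 kcal/mol at ωB97M-V/def2-TZVP: it moves by -0.6 kcal/mol. In its class, 3,831 steps computed alike, the same change comes to +0.7 kcal/mol in the median and to between -0.2 kcal/mol and +1.2 kcal/mol in eight of ten: this step lies under the lower end of that span. For a next step of this class computed alike: add the class's median to the barrier at M06-2X/def2-TZVP and allow for 0.9 kcal/mol: so near the sum came to the barrier at ωB97M-V/def2-TZVP in eight of ten or more of these steps. For this step the sum did not come within the allowance: 14.8 kcal/mol, 1.3 kcal/mol from its barrier at ωB97M-V/def2-TZVP.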